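In `C/[C:6]([N:1]=[N+:7]=[N-:2])=[N:3]\c1cccc(C#N)c1>>C[c:6]1[n:1][n:7][n:2][n:3]1-c1cccc(C#N)c1` one bond has to be made, N3-N2, and none has to be broken. On the left, the azide chain of N1, N7 and N2 hangs on C6 through N1, with a formal positive charge on N7 and a formal negative charge on N2. C6 carries a double bond to N3, the nitrogen that bears the aryl ring with its cyano group. On the right, C6-N1, N3-C6 and N7-N2 are all bonds of the new ring, and no formal charge is drawn. That ring has five members, one carbon and four nitrogens. The methyl group stays on C6 and the aryl ring stays on N3. The step drawn here, read from left to right, is an azide-tetrazole ring closure.

The saddle point and the minima on both sides were optimised at B3LYP-D3(BJ)/def2-SVP in gas phase, and each of the other levels taken up here is a single point on those structures. Three questions are open. How high is the saddle point above the reactant? What energy separates the two sides? How far do these two numbers differ from level to level on the same structures?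

What follows is electronic energy at B3LYP-D3(BJ)/def2-SVP in the gas phase wherever nothing else is named, with each barrier counted from the reactant at its lowest located minimum. The calculation puts the closure of N3-N2 at a barrier in electronic energy above the reactant at its lowest located minimum at B3LYP-D3(BJ)/def2-SVP in the gas phase that comes to 14.9 kcal/mol. For the two sides it finds a reaction energy in electronic energy between the separate, relaxed molecules of the two sides at B3LYP-D3(BJ)/def2-SVP in the gas phase that comes to -9.8 kcal/mol.

The next level keeps the same basis set and leaves the dispersion term out. Here the ring closure meets a barrier in electronic energy above the reactant at its lowest located minimum at B3LYP/def2-SVP//B3LYP-D3(BJ)/def2-SVP in the gas phase that comes to 15.6 kcal/mol. The reaction itself comes with a reaction energy in electronic energy between the separate, relaxed molecules of the two sides at B3LYP/def2-SVP//B3LYP-D3(BJ)/def2-SVP in the gas phase that comes to -9.0 kcal/mol. At B3LYP-D3(BJ)/def2-SVP, in electronic energy, the D3(BJ) dispersion term moves the barrier, counted from the reactant at its lowest located minimum, by 0.7 kcal/mol, which counts as about the same.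

Then comes a level with the functional of that one and another basis set. Its single point on the saddle point and the minima yields a barrier in electronic energy above the reactant at its lowest located minimum at B3LYP/6-31G(d)//B3LYP-D3(BJ)/def2-SVP in the gas phase that comes to 13.6 kcal/mol. For the two sides there is a reaction energy in electronic energy between the separate, relaxed molecules of the two sides at B3LYP/6-31G(d)//B3LYP-D3(BJ)/def2-SVP in the gas phase that comes to -12.3 kcal/mol. Set against the level of the geometry, in electronic energy in the gas phase, the change from B3LYP-D3(BJ)/def2-SVP to B3LYP/6-31G(d)//B3LYP-D3(BJ)/def2-SVP lowers the barrier, counted from the reactant at its lowest located minimum, by 1.3 kcal/mol.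

Two levels remain, which share another functional and differ from each other in basis set. The first of them assigns the ring closure a barrier in electronic energy above the reactant at its lowest located minimum at M06-2X/6-311+G(d,p)//B3LYP-D3(BJ)/def2-SVP in the gas phase that comes to 17.4 kcal/mol. Its figure for the two sides is a reaction energy in electronic energy between the separate, relaxed molecules of the two sides at M06-2X/6-311+G(d,p)//B3LYP-D3(BJ)/def2-SVP in the gas phase that comes to -14.0 kcal/mol. Here, in electronic energy in the gas phase, the change from B3LYP-D3(BJ)/def2-SVP to M06-2X/6-311+G(d,p)//B3LYP-D3(BJ)/def2-SVP raises the barrier, counted from the reactant at its lowest located minimum, by 2.5 kcal/mol.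

The second assigns the ring closure a barrier in electronic energy above the reactant at its lowest located minimum at M06-2X/def2-TZVP//B3LYP-D3(BJ)/def2-SVP in the gas phase that comes to 18.6 kcal/mol. Its figure for the two sides is a reaction energy in electronic energy between the separate, relaxed molecules of the two sides at M06-2X/def2-TZVP//B3LYP-D3(BJ)/def2-SVP in the gas phase that comes to -13.0 kcal/mol. Finally, in electronic energy in the gas phase, the change from B3LYP-D3(BJ)/def2-SVP to M06-2X/def2-TZVP//B3LYP-D3(BJ)/def2-SVP raises the barrier, counted from the reactant at its lowest located minimum, by 3.7 kcal/mol.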